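Hydrogen member: `[CH:7]#[N+:5][O-:2].FC(F)(F)/[N:6]=[CH:8]/c1ccccc1>>FC(F)(F)[N:6]1[CH:7]=[N:5][O:2][C@H:8]1c1ccccc1`

Chloro member: `Cl[C:7]#[N+:5][O-:2].FC(F)(F)/[N:6]=[CH:8]/c1ccccc1>>FC(F)(F)[N:6]1[C:7](Cl)=[N:5][O:2][C@@H:8]1c1ccccc1`

As drawn, from left to right, either reaction is a 1,3-dipolar cycloaddition of a nitrile oxide to an imine.

The single change between the two structures: C7 carries a hydrogen atom in the hydrogen member and a chlorine atom in the chloro member. That group sits directly on a reacting atom: C7 gains a bond in the reaction. Everything else on the left of the two drawings is identical.

One partner is the nitrile oxide, the chain C7, N5, O2, drawn with a triple bond C7-N5, a formal plus on N5 and a formal minus on O2. The other partner, shared by both members, is an imine with the double bond N6-C8. N6 carries a trifluoromethyl group; C8 carries a hydrogen atom and a phenyl ring.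

Two bonds form in both reactions: C7-N6 and O2-C8. No bond breaks as drawn. N6-C8 drops to a single bond, and C7-N5 is drawn as a double bond in the products.

Each product is a neutral five-membered ring running N6, C7, N5, O2, C8 and back to N6. The trifluoromethyl group stays on N6 outside the ring, and C8 is now a stereocentre bearing the phenyl ring and its hydrogen atom. C7 keeps its hydrogen atom in the hydrogen member's product and its chlorine atom in the chloro member's product.

Which barrier is the lower is said only for gaps over 1.0 kcal/mol; the kind of energy and the medium stay the same throughout: electronic energy, in the gas phase; each structure is the one optimised at B3LYP-D3(BJ)/def2-SVP, whatever the level of its energy; for either member a barrier is the height above the separated molecules.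

At M06-2X/def2-TZVP the calculation gives 15.9 kcal/mol for the hydrogen member and 11.6 kcal/mol for the chloro member; the gap is 4.3 kcal/mol, and the lower barrier is the chloro member's.

For the hydrogen member the barrier at ωB97M-V/def2-TZVP is 13.4 kcal/mol, for the chloro member it is 8.0 kcal/mol, a gap of 5.4 kcal/mol with the chloro member as the lower.

From M06-2X/def2-TZVP to ωB97M-V/def2-TZVP the hydrogen member's barrier moves by -2.5 kcal/mol and the chloro member's by -3.6 kcal/mol; with its sign, as the chloro member's barrier less the hydrogen member's, the gap reads -4.3 kcal/mol and then -5.4 kcal/mol: a move of 1.1 kcal/mol.

Among 79 counted pairs that 66 reactions of the class form, 2.6 kcal/mol is the median size of a barrier's move and 0.7 kcal/mol that of a gap's; eight of ten gaps move by 1.0 kcal/mol or less; 63 of the pairs have a gap that is called at M06-2X/def2-TZVP: at ωB97M-V/def2-TZVP the order is kept in 55 of these, turned round in none and too close to call in 8; the count holds this pair too.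

For a further pair of this class, the gap at ωB97M-V/def2-TZVP is usually found within 1.0 kcal/mol of the gap at M06-2X/def2-TZVP; the barriers themselves move at least twice as far: 2.6 kcal/mol in the median against 0.7 kcal/mol; these numbers leave aside how near either level comes to the truth.

With 1.1 kcal/mol, the move of this pair's gap lies beyond the 1.0 kcal/mol that eight of ten keep; the chloro member has the lower barrier at M06-2X/def2-TZVP and at ωB97M-V/def2-TZVP alike: the order holds.

How often such an estimate holds was counted on some computed cases of the class; for further cases it may hold less often.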